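`C/[N:8]=[N+:4](\C)[N-:9]C.FC(F)(F)[C:1]#[C:6]C(F)(F)F>>C[N:8]1[N:4](C)[N:9](C)[C:6](C(F)(F)F)=[C:1]1C(F)(F)F`

`COC(=O)[N-:9]/[N+:4](C)=[N:8]/C.FC(F)(F)[C:1]#[C:6]C(F)(F)F>>COC(=O)[N:9]1[N:4](C)[N:8](C)[C:1](C(F)(F)F)=[C:6]1C(F)(F)F`

Taken from left to right as drawn, the one reaction is a 1,3-dipolar cycloaddition of an azimine to an alkyne and so is the other.

In the methyl member and the methoxycarbonyl member alike, the left-hand side holds two separate molecules: the alkyne, whose carbons C1 and C6 each carry a trifluoromethyl group, and an open chain of three nitrogens, N8, N4 and N9, with N4 at its centre. N8 and N4 each bear a methyl group; N8 is doubly bonded to N4, N4 carries a formal positive charge and N9 a formal negative charge. The right-hand side of each reaction holds one molecule, built on a five-membered ring of N8, N4, N9, C6 and C1.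

The right-hand side has two bonds that the left-hand side has not: N8-C1 and N9-C6. No link between two atoms is gone. N8-N4 drops to a single bond. C1-C6, a triple bond on the left-hand side, stands as a double bond in the ring. The formal charges are absent from the right-hand side.

The one changed group sits on N9. In the methyl member N9 carries a methyl group on both sides; in the methoxycarbonyl member it carries a methoxycarbonyl group on both sides, joined through its carbonyl carbon. The group thus stands directly on an atom whose bonds change: on the left-hand side at the negatively charged end of the nitrogen chain, on the right-hand side on the ring nitrogen bonded to N4 and C6.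

Gas phase and electronic energy are common to the four reaction energies; at neither level is a structure relaxed again: reactants and products stand as optimised at B3LYP-D3(BJ)/def2-SVP; both reaction energies are defined alike: the difference between the separate, relaxed molecules of the two sides, with the left-hand side subtracted; a difference of 1.0 kcal/mol or less is too close to call; above that, the lower reaction energy is the more negative or less positive one.

The reaction energies at M06-2X/def2-TZVP are -60.2 kcal/mol (the methyl member) and -66.5 kcal/mol (the methoxycarbonyl member); the two differ by 6.3 kcal/mol, with the methoxycarbonyl member the lower.

At ωB97M-V/def2-TZVP, -62.4 kcal/mol is computed as the reaction energy of the methyl member, -69.4 kcal/mol as that of the methoxycarbonyl member: a difference of 7.0 kcal/mol, and the methoxycarbonyl member lies lower.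

Subtracting the methyl member's reaction energy from the methoxycarbonyl member's gives the energy of a formal exchange: the methoxycarbonyl member's reaction forwards, the methyl member's backwards.

Putting ωB97M-V/def2-TZVP in place of M06-2X/def2-TZVP shifts the methyl member's reaction energy by -2.2 kcal/mol and the methoxycarbonyl member's by -2.9 kcal/mol; the difference reads -6.3 kcal/mol at M06-2X/def2-TZVP and -7.0 kcal/mol at ωB97M-V/def2-TZVP and so changes by 0.7 kcal/mol.

From 377 reactions of this class 570 pairs were formed and counted: a pair's difference changes by a median of 0.3 kcal/mol, against 2.8 kcal/mol for a reaction energy alone, both as sizes; in eight pairs out of ten the change is 0.7 kcal/mol or less; a lower member can be named at M06-2X/def2-TZVP in 473 pairs: at ωB97M-V/def2-TZVP the same member is lower in 444, the other in none, and the call is too close in 29; this pair was itself counted.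

Looking ahead to the next pair of this class, take the difference at ωB97M-V/def2-TZVP to be its value at M06-2X/def2-TZVP: within 0.7 kcal/mol of that value eight times out of ten; of the 473 ranked pairs the ranking survives in 444; the 0.3 kcal/mol of a difference compares with 2.8 kcal/mol for a reaction energy on its own: at least double; what is measured is the change of level, not the error of either level.

The rule, applied to this pair, misses by 0.7 kcal/mol, within the 0.7 kcal/mol allowed; the ranking is the same both times: the methoxycarbonyl member lies lower at M06-2X/def2-TZVP and at ωB97M-V/def2-TZVP.

How often such an estimate holds was counted on some computed cases of the class; for further cases it may hold less often.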